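Which bonds change in the step `C[C:5](/[CH:7]=[N:3]/c1cccc(C#N)c1)=[N+:6]=[N-:2]>>C[c:5]1[cH:7][n:3](-c2cccc(C#N)c2)[n:2][n:6]1`, and how high is its barrier? C5 carries a methyl group and is the carbon of the diazo unit, in which N6 is the central nitrogen with a formal positive charge and N2 the terminal nitrogen with a formal negative charge. Next to C5 stands C7, which carries one hydrogen and is the carbon of the imine, double-bonded to N3. N3 carries a benzene ring, and that ring bears a cyano group meta to N3. The step drawn here, read from left to right, is a ring closure of an alpha-diazoimine to a 1,2,3-triazole. The reactant `C[C:5](/[CH:7]=[N:3]/c1cccc(C#N)c1)=[N+:6]=[N-:2]` holds an open chain of five atoms in the order N2, N6, C5, C7, N3, with a nitrogen at each end. N2 and N3 are these two ends, and as drawn they share no bond. N3-N2 forms, and the chain closes on itself; this is the one bond that forms, and no bond breaks. N3-C7 drops to a single bond. C7-C5 rises to a double bond, and C5-N6 drops to a single bond. N6-N2, drawn double between two charged nitrogens, stays on as a ring bond between two nitrogens with no formal charge. The methyl group, the benzene ring and the cyano group take no part in these changes. The product `C[c:5]1[cH:7][n:3](-c2cccc(C#N)c2)[n:2][n:6]1` is new in its five-membered triazole ring, which carries the benzene ring on N3, and the formal charges of the reactant are gone. Geometries from B3LYP-D3(BJ)/def2-SVP; on them electronic energies in the gas phase, barriers from the minimum at the reactant end of the path. Between B3LYP-D3(BJ)/def2-SVP and ωB97M-V/def2-TZVP this step's barrier moves by +2.2 kcal/mol: from 7.0 kcal/mol to 9.2 kcal/mol. Among the 31 steps of its class computed alike the median move is +2.3 kcal/mol; between +2.1 kcal/mol and +2.3 kcal/mol lie eight of ten: this step lies inside that span. For a next step of this class computed alike: add the class's median to the barrier at B3LYP-D3(BJ)/def2-SVP and allow for 0.2 kcal/mol: in eight of ten or more of these steps the sum lay that near the barrier at ωB97M-V/def2-TZVP. For this step the sum is 9.3 kcal/mol and the barrier at ωB97M-V/def2-TZVP 9.2 kcal/mol: 0.1 kcal/mol apart, within the allowance; taken as it is, the barrier at B3LYP-D3(BJ)/def2-SVP misses that at ωB97M-V/def2-TZVP by 2.2 kcal/mol; this step is one of the 31 steps counted.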